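`N/[CH:5]=[CH:2]\[N:9]=[CH2:8]`

A: Begin with the ring in which the bonds change. At the saddle point the reacting atoms C5, C2, N9 and C8 form a ring of four atoms.
B: Show me the starting structure.
A: It is `N/[CH:5]=[CH:2]\[N:9]=[CH2:8]`. An amino group sits on C5, C5 is doubly bonded to C2, C2 carries N9, and N9 is doubly bonded to the terminal methylene carbon C8. It is an open chain with C5 and C8 as the two carbons that can meet.
B: And the product?
A: It is `N[CH:5]1[CH2:8][N:9]=[CH:2]1`. The bond C5-C8 forms. C2-C5 drops to a single bond. C2-N9 rises to a double bond. C8-N9 drops to a single bond. So one new bond is made and the two double bonds of the chain become one.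
B: The amino group stays where it was?
A: Yes, on C5, which now has four single bonds.
B: Where were the geometries found?
A: The saddle point and the minima on both sides of it were optimised at B3LYP-D3(BJ)/def2-SVP. Every other level is a single point on those structures.
B: Then my questions are these. How high is the barrier at the level of the optimisation? What do the other levels give for it? How far does the number move when the level changes?
A: The convention comes before any energy: what follows is electronic energy at B3LYP-D3(BJ)/def2-SVP in the gas phase wherever nothing else is named, with each barrier counted from the minimum at the reactant end of the path.
B: Go on, then, one functional after another.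
A: For the closure the calculation gives a barrier of 52.5 kcal/mol in electronic energy above the minimum at the reactant end of the path at B3LYP-D3(BJ)/def2-SVP in the gas phase.
B: And with the same functional and basis set minus the correction term?
A: There the calculation gives a barrier of 52.5 kcal/mol in electronic energy above the minimum at the reactant end of the path at B3LYP/def2-SVP//B3LYP-D3(BJ)/def2-SVP in the gas phase.
B: The next functional?
A: It yields a barrier of 52.3 kcal/mol in electronic energy above the minimum at the reactant end of the path at M06-2X/def2-TZVP//B3LYP-D3(BJ)/def2-SVP in the gas phase.
B: One level is left.
A: It yields a barrier of 50.2 kcal/mol in electronic energy above the minimum at the reactant end of the path at ωB97M-V/def2-TZVP//B3LYP-D3(BJ)/def2-SVP in the gas phase.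
B: What about the reaction energy?
A: For the level of the optimisation the calculation gives a reaction energy of 13.1 kcal/mol in electronic energy between the minima at the two ends of the path at B3LYP-D3(BJ)/def2-SVP in the gas phase.
B: And the others, in the same order?
A: Next comes a reaction energy of 12.8 kcal/mol in electronic energy between the minima at the two ends of the path at B3LYP/def2-SVP//B3LYP-D3(BJ)/def2-SVP in the gas phase. Then comes a reaction energy of 8.7 kcal/mol in electronic energy between the minima at the two ends of the path at M06-2X/def2-TZVP//B3LYP-D3(BJ)/def2-SVP in the gas phase. The remaining level gives a reaction energy of 6.1 kcal/mol in electronic energy between the minima at the two ends of the path at ωB97M-V/def2-TZVP//B3LYP-D3(BJ)/def2-SVP in the gas phase.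
B: Now the shifts of the barrier against the level of the optimisation.
A: By the calculation, going from B3LYP-D3(BJ)/def2-SVP to B3LYP/def2-SVP//B3LYP-D3(BJ)/def2-SVP, in electronic energy in the gas phase, moves the barrier, counted from the minimum at the reactant end of the path, by 0.0 kcal/mol, which counts as about the same.
B: The next one?
A: By the calculation, going from B3LYP-D3(BJ)/def2-SVP to M06-2X/def2-TZVP//B3LYP-D3(BJ)/def2-SVP, in electronic energy in the gas phase, moves the barrier, counted from the minimum at the reactant end of the path, by 0.2 kcal/mol, which counts as about the same.
B: And the remaining one?
A: By the calculation, going from B3LYP-D3(BJ)/def2-SVP to ωB97M-V/def2-TZVP//B3LYP-D3(BJ)/def2-SVP, in electronic energy in the gas phase, lowers the barrier, counted from the minimum at the reactant end of the path, by 2.3 kcal/mol.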